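Look at the two molecules as drawn before you think about any energy. The diene is `CO[c:7]1[cH:8][cH:1][cH:9]o1`, a five-membered ring with one oxygen; C7 carries a methoxy group, and C9 carries only hydrogen. The other molecule is `N#C/[CH:3]=[CH:2]\C#N`, where C3 and C2 each carry a cyano group on the same side of the double bond. What has to happen? C7-C3 forms and C9-C2 forms, and the ring oxygen ends up as a bridge in `CO[C@@]12C=C[C@@H](O1)[C@H](C#N)[C@@H]2C#N`. The reacting atoms form a ring of six at the transition state, and the path taken is the endo one.

How high should the climb be? The forecaster reasoned that the methoxy group would push electrons into the diene. It reasoned that the two cyano groups would make the alkene hungry for them, so that the pairing should bring the barrier down to a middling value. On the energy of reaction, the forecaster argued that two new sigma bonds should pay well, but that giving up the cyclic stabilisation of the five-membered ring would eat into that gain. It expected a product lying just slightly below the starting molecules.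

Now you need a convention: barriers are counted from the separated molecules; unless something else is named they are given in electronic energy, in the gas phase, at ωB97M-V/def2-TZVP//B3LYP-D3(BJ)/def2-SVP. On that footing the saddle point shows a barrier in electronic energy above the separated molecules at ωB97M-V/def2-TZVP//B3LYP-D3(BJ)/def2-SVP in the gas phase that comes to 11.2 kcal/mol. As for the climb, the blind forecast of 15.0 kcal/mol for the barrier in electronic energy above the separated molecules at ωB97M-V/def2-TZVP//B3LYP-D3(BJ)/def2-SVP in the gas phase lies 3.8 kcal/mol over the calculated value. The blind forecast of -6.0 kcal/mol for the reaction energy in electronic energy between the separate, relaxed molecules of the two sides at ωB97M-V/def2-TZVP//B3LYP-D3(BJ)/def2-SVP in the gas phase lies 12.9 kcal/mol over the calculated value.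

Is that one barrier the only honest number for this saddle point? Walk through the kinds of energy with me. To start, going from electronic energy to electronic energy with zero-point energy at B3LYP-D3(BJ)/def2-SVP in the gas phase raises the barrier, counted from the separated molecules, by 1.1 kcal/mol. Next, going from electronic energy to enthalpy at B3LYP-D3(BJ)/def2-SVP in the gas phase moves the barrier, counted from the separated molecules, by 0.6 kcal/mol, which counts as about the same. Then comes the step you feel: going from electronic energy to free energy (harmonic, 1 atm) at B3LYP-D3(BJ)/def2-SVP in the gas phase raises the barrier, counted from the separated molecules, by 14.1 kcal/mol. What is the treatment after Grimme? Each vibration's entropy is placed between that of a harmonic oscillator and that of a free rotor, closer to the rotor the softer the vibration, while zero-point energy and enthalpy stay harmonic. With that treatment you obtain a barrier in free energy (low modes after Grimme, 1 atm) above the separated molecules at ωB97M-V/def2-TZVP//B3LYP-D3(BJ)/def2-SVP in the gas phase that comes to 25.7 kcal/mol. Change the standard state as well and you have a barrier in free energy (low modes after Grimme, 1 M) above the separated molecules at ωB97M-V/def2-TZVP//B3LYP-D3(BJ)/def2-SVP in the gas phase that comes to 23.8 kcal/mol.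

What do other levels say? Keep the structures fixed: on the geometries optimised at B3LYP-D3(BJ)/def2-SVP, the saddle point's and those of the minima on both sides, the barrier in electronic energy above the separated molecules in the gas phase comes to 9.0 kcal/mol at B3LYP-D3(BJ)/def2-SVP, 7.7 kcal/mol at B3LYP-D3(BJ)/6-31G(d), 11.9 kcal/mol at M06-2X/def2-TZVP and 11.2 kcal/mol at ωB97M-V/def2-TZVP.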